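What can be trusted before any energy appears is the drawing: `C1CC([C:8]2=[CH:6][CH2:4]S[CH2:7]2)C1>>C1CC([c:8]2[cH:6][cH:4]s[cH:7]2)C1.[H][H]`. The ring has five members, with sulfur between C4 and C7. Each of these two carbons carries two hydrogens, and one of each reacts: H4 on C4 and H7 on C7. Next to C7 stands C8, which bears the cyclobutyl group and is double-bonded to C6. Next to C4 stands C6, which carries one hydrogen and no other group.

The step drawn here, read from left to right, is a loss of dihydrogen from a five-membered ring (a 1,4-elimination across the ring).

So the C4-H4 and H7-C7 bonds break, H7-H4 forms, and C7-C8 and C6-C4 gain double-bond character as C6-C8 loses some, while the ring stays closed. All of this can be counted off the structures; the cost of it cannot. How high is the saddle point? What does the whole step cost? And does either figure belong to one level alone?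

A sceptic asks next where the structures come from. The saddle point and the minima on both sides were optimised at B3LYP-D3(BJ)/def2-SVP; every other level below is a single point on those structures.

What follows is electronic energy at B3LYP-D3(BJ)/def2-SVP in the gas phase, with each barrier counted from the reactant at its lowest located minimum, wherever nothing else is named.

For this step the calculation finds a barrier that comes to 61.6 kcal/mol above the reactant at its lowest located minimum, in electronic energy at B3LYP-D3(BJ)/def2-SVP in the gas phase. The loss of dihydrogen carries a reaction energy of 16.2 kcal/mol between the separate, relaxed molecules of the two sides, in electronic energy at B3LYP-D3(BJ)/def2-SVP in the gas phase.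

Can these figures be taken at face value? One test keeps the basis set and changes the functional. That single point yields a barrier that comes to 61.8 kcal/mol above the reactant at its lowest located minimum, in electronic energy at PBE0-D3(BJ)/def2-SVP//B3LYP-D3(BJ)/def2-SVP in the gas phase. Its reaction energy comes out as a reaction energy of 19.7 kcal/mol between the separate, relaxed molecules of the two sides, in electronic energy at PBE0-D3(BJ)/def2-SVP//B3LYP-D3(BJ)/def2-SVP in the gas phase. What is the shift in the barrier?

Going from B3LYP-D3(BJ)/def2-SVP to PBE0-D3(BJ)/def2-SVP//B3LYP-D3(BJ)/def2-SVP, in electronic energy in the gas phase, moves the barrier, counted from the reactant at its lowest located minimum, by 0.2 kcal/mol: the two values count as about the same.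

A second test changes functional and basis set at once. This single point brings a barrier that comes to 66.4 kcal/mol above the reactant at its lowest located minimum, in electronic energy at M06-2X/def2-TZVP//B3LYP-D3(BJ)/def2-SVP in the gas phase. For the step as a whole, the calculation has a reaction energy of 15.2 kcal/mol between the separate, relaxed molecules of the two sides, in electronic energy at M06-2X/def2-TZVP//B3LYP-D3(BJ)/def2-SVP in the gas phase. And the shift in the barrier this time?

Going from B3LYP-D3(BJ)/def2-SVP to M06-2X/def2-TZVP//B3LYP-D3(BJ)/def2-SVP, in electronic energy in the gas phase, raises the barrier, counted from the reactant at its lowest located minimum, by 4.8 kcal/mol.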